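Note to self, so I can rebuild this one from the structures alone. Start at the reactant end of the path, where nothing has started to change yet and the two partners are still intact. The step as drawn: `COC(=O)[N-:1]/[N+:7](C)=[N:9]/C.C[C:6]#[C:4]C(F)F>>COC(=O)[N:1]1[N:7](C)[N:9](C)[C:6](C)=[C:4]1C(F)F`. The step drawn here, read from left to right, is a 1,3-dipolar cycloaddition of an azimine to an alkyne.

Take the azimine, `C/[N:9]=[N+:7](\C)[N-:1]C(=O)OC`, atom by atom. It is an open chain of three nitrogens, N1, N7 and N9. N1 is a terminal nitrogen with the formal negative charge, and it carries the methoxycarbonyl group, an ester group joined through its carbonyl carbon. N7 is the central nitrogen, with the formal positive charge and a methyl group. N9 is the other terminal nitrogen, joined to N7 by the drawn double bond, and it carries a methyl group too.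

The alkyne, `C[C:6]#[C:4]C(F)F`, brings two reacting atoms, C6 and C4, joined by the triple bond. C6 carries a methyl group. C4 carries the difluoromethyl group, whose carbon holds two fluorines and one hydrogen. Neither alkyne carbon has a hydrogen of its own.

Now pair the ends. N9 goes to C6 and N1 goes to C4: the methyl-bearing nitrogen to the methyl-bearing carbon, the ester-bearing nitrogen to the carbon with the difluoromethyl group. Two bonds form, N9-C6 and N1-C4. Nothing in the drawn structures breaks. N9-N7 drops to a single bond. C6-C4 drops to a double bond. N7-N1 is drawn single at both ends of the path, and the formal charges on N1 and N7 are gone in the product.

At the saddle point the reacting atoms N1, N7, N9, C6 and C4 form a ring of five atoms. The product is neutral: `COC(=O)[N:1]1[C:4](C(F)F)=[C:6](C)[N:9](C)[N:7]1C`. Its ring closes through N9-C6 and N1-C4, with C6-C4 as the one double bond and a substituent on every ring atom: the ester group on N1, methyl groups on N7, N9 and C6, the difluoromethyl group on C4.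

Two things to pin down for the path: how far the new bonds have come at the saddle point, and where this step stands among its class.

Counted from the complex of the two partners, the energies are electronic, at B3LYP-D3(BJ)/def2-SVP in the gas phase; how far a bond has come is measured by the share made of its change in Wiberg bond order from end to end of the path. 16.5 kcal/mol is the barrier, -54.3 kcal/mol the reaction energy. At the saddle point N9-C6 measures 2.15 Å (bond order 0.34) and N1-C4 measures 2.13 Å (bond order 0.31). At the saddle point the two forming bonds have come 31% of their way on the mean; its class, 158 steps computed alike, has a median of 30%, with eight of ten from 28% to 32%: this step lies at the upper edge of that span, within a point of its end. These steps split at their median reaction energy, -51.5 kcal/mol: the more downhill half has its saddle points at a median of 29%, the other half at 30%: within a point of each other: in this class the two halves do not part; this step is of the more downhill half. Its class beside two others computed alike, in the order of their median reaction energies; each gives that median and the median of how far the bonds have come at the saddle points: this step's own class, 158 steps: -51.5 kcal/mol, 30%; 251 steps of the kind a [2+2] cycloaddition of two ketenes to a 4-alkylidene beta-lactone (the diketene type): -30.8 kcal/mol, 33%; 71 steps of the kind a 1,3-dipolar cycloaddition of nitrous oxide to an alkene: +0.9 kcal/mol, 42%. Eight of ten or more of the steps of this step's class keep within 2 points of its median; allow for as much on a next step of the class. At the more reliable ωB97M-V/def2-TZVP the median reaction energy for the 1,3-dipolar cycloaddition of nitrous oxide to an alkene would be about -5 kcal/mol in place of +0.9 kcal/mol, so over half of the steps counted for it are downhill, not uphill.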